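Step to keep for later, starting from the groups at the reacting atoms as drawn: `C[C:3]#[N+:5][CH2-:2].CS[C:9](C)=[CH2:8]>>CS[C@:9]1(C)[C:3](C)=[N:5][CH2:2][CH2:8]1`. As drawn, from left to right, this step is a 1,3-dipolar cycloaddition of a nitrile ylide to an alkene. In the ylide `[CH2-:2][N+:5]#[C:3]C`, C3 carries a methyl group and C2 is a methylene carbon with the formal minus charge, while N5 between them has the formal plus charge. In the alkene `[CH2:8]=[C:9](C)SC`, C9 carries a methylthio group and a methyl group, with no hydrogen on it, and C8 is a methylene end with two hydrogens. The product `CS[C@@:9]1(C)[CH2:8][CH2:2][N:5]=[C:3]1C` is a single neutral molecule with a five-membered ring. C3-C9 is one new bond: it joins the methyl-bearing end of the ylide to the sulfur-bearing carbon of the alkene. C2-C8 is the other new bond, and it joins the two methylene ends. C9-C8 drops to a single bond. The carbon-nitrogen triple bond of the ylide is a double bond in the product, and the formal charges are gone. C9 is a stereocentre in the product, drawn as one configuration. Each reaction energy is the difference between the separate, relaxed molecules of the two sides: what the product side has, less what the reactant side has; the class is one in which two molecules become one; the geometries, the harmonic frequencies and the energies all come from one level, B3LYP-D3(BJ)/def2-SVP in the gas phase; 298.15 K, every species an ideal gas at 1 atm. This step's reaction energy is -72.7 kcal/mol in electronic energy and -52.4 kcal/mol in free energy: a correction of +20.3 kcal/mol. By itself the entropy term is +15.8 kcal/mol: of two molecules' translation and rotation only one molecule's is left in the product; the remaining +4.5 kcal/mol of the correction comes from zero-point energy and thermal enthalpy. Over all 22,021 computed steps in which two molecules become one, whatever their class, none larger than 28 non-hydrogen atoms, the median of the corrections is +18.1 kcal/mol and four in five fall between +16.1 kcal/mol and +19.7 kcal/mol; for a similar step of a class not counted here: add 18.1 kcal/mol to its electronic reaction energy; margin 2.0 kcal/mol. That count is mostly of cycloadditions, though, and a whole class of any kind can lie outside its margin, often at about 15 kcal/mol. For the 262 steps counted in this class alone the correction has a median of +19.4 kcal/mol and spans +18.3 kcal/mol to +20.3 kcal/mol in four cases of five; this step lies at the upper end of that range. The class's rule gives a further step's reaction energy in free energy as its electronic reaction energy plus 19.4 kcal/mol, give or take 1.1 kcal/mol (how far that range reaches from its median); such a margin covers the correction alone and says nothing of how accurate either reaction energy is. This step by the coarser rule: -54.6 kcal/mol, against -52.4 kcal/mol from the calculation, a gap of 2.2 kcal/mol, outside that rule's margin of 2.0 kcal/mol. With the class known, -72.7 kcal/mol plus 19.4 kcal/mol comes to -53.3 kcal/mol, which leaves 0.9 kcal/mol to the computed -52.4 kcal/mol, inside the class's margin of 1.1 kcal/mol; on this step the class's rule is the closer of the two.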